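`C/[CH:8]=[CH:9]/[CH:7]=[CH:3]/Cl.O=C/[CH:4]=[CH:2]/Cl`

The forecaster's first thought was that a four-carbon unit and a two-carbon unit would close a ring in one concerted act. The structures as drawn give the frame. The chain C8, C9, C7, C3 carries a methyl group on C8 and a chlorine on C3. The pair C2 and C4 carries a chlorine on C2 and an aldehyde group on C4. In the whole reaction, `C/[CH:8]=[CH:9]/[CH:7]=[CH:3]/Cl.O=C/[CH:4]=[CH:2]/Cl>>C[C@H:8]1[CH:9]=[CH:7][C@@H:3](Cl)[C@H:4](C=O)[C@H:2]1Cl`, C8-C2 forms and C3-C4 forms, C9-C7 rises to a double bond while C8-C9, C7-C3 and C2-C4 drop to single bonds, and the drawn product `C[C@H]1C=C[C@@H](Cl)[C@H](C=O)[C@H]1Cl` is a six-membered carbocycle.

How high should the barrier be? The forecaster reasoned that the aldehyde group would help the two-carbon unit to accept electrons and that the methyl group would help the four-carbon unit to donate them. It thought that the two chlorine atoms would push the barrier up relative to the unsubstituted pair. The forecaster argued that bringing two free molecules together in the gas phase would add a further cost in free energy on top of the electronic barrier.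

Which of the two new bonds should be the shorter one at the saddle point? The forecaster expected C8-C2 to be shorter, since it pictured the largest donor coefficient at the methyl-bearing terminus and the largest acceptor coefficient at the carbon beta to the aldehyde group. It expected C3-C4 to be the longer of the two.

Where on the path should the saddle point lie? The forecaster judged that both distances would still exceed a normal single bond and concluded that the transition state would be central.

Now the names that the calculation uses: partner A is `C/[CH:8]=[CH:9]/[CH:7]=[CH:3]/Cl`, which bears C3, C7, C8 and C9, and partner B is `O=C/[CH:4]=[CH:2]/Cl`, which bears C2 and C4. The reacting atoms form a ring of six atoms at the saddle point, in an exo arrangement.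

What is the length of the bond between the methyl-bearing carbon and the chlorine-bearing carbon of partner B? The optimised structure has C8-C2 measuring 2.08 Å at the transition state. On this distance, the forecast of 2.18 Å for C8-C2 is 0.10 Å longer than the calculated value and counts as a hit.

And the other new bond? The same geometry shows C3-C4 measuring 2.43 Å. The forecast of 2.32 Å for C3-C4 is 0.11 Å shorter than the calculated value and counts as a hit. For reference, the ring once closed has C8-C2 measuring 1.53 Å at the product end of the path and C3-C4 measuring 1.54 Å.

What does the climb cost? A convention comes before any energy: unless something else is named, an energy here is a free energy (harmonic, 1 M) at ωB97M-V/def2-TZVP on geometries from B3LYP-D3(BJ)/def2-SVP in the gas phase, and a barrier is counted from the separated molecules. Splitting the electronic barrier into its parts, the 20.1 kcal/mol of electronic energy to distort partner A, the 13.3 kcal/mol of electronic energy to distort partner B and the electronic interaction energy of -23.1 kcal/mol between them add up to the barrier of 10.3 kcal/mol in electronic energy above the separated molecules at B3LYP-D3(BJ)/def2-SVP in the gas phase. The calculation then arrives at a barrier in free energy (harmonic, 1 M) above the separated molecules at ωB97M-V/def2-TZVP//B3LYP-D3(BJ)/def2-SVP in the gas phase that comes to 31.4 kcal/mol. As to the height, the blind forecast of 33.0 kcal/mol for the barrier in free energy (harmonic, 1 M) above the separated molecules at ωB97M-V/def2-TZVP//B3LYP-D3(BJ)/def2-SVP in the gas phase lies 1.6 kcal/mol over the calculated value and counts as a hit.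

How far have the bonds come at that point? For what follows, bond orders are Wiberg bond orders in the IAO basis and charges are IAO charges, at B3LYP-D3(BJ)/def2-SVP. Bond by bond, C8-C2 has made 44% of its change in bond order at the transition state, and C3-C4 has made 27% of its change in bond order. Over the pair, the two forming bonds have made 35% of their change in bond order on average. Regarding the place of the saddle point on the path, the blind forecast that the transition state would be central does not hold: the saddle point is early.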